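Read the structure `C[C@H:7](c1cccc(Cl)c1)/[CH:3]=[CH:4]\[CH:8]=[CH2:2]` as drawn before trusting any number. C7 carries four things: a methyl group, a chlorophenyl ring with the chlorine in the meta position, the hydrogen H7, and the carbon chain that begins at C3. That chain runs from C3 through C4 and C8 to the terminal methylene end C2, with double bonds drawn at C3-C4 and at C8-C2.

In the product `C/[C:7](c1cccc(Cl)c1)=[CH:3]/[CH:4]=[CH:8]\[CH3:2]` the hydrogen has changed ends. H7-C7 breaks and H7-C2 forms, which turns C2 into a methyl carbon. C7-C3 rises to a double bond, and so does C4-C8. C3-C4 drops to a single bond, and so does C8-C2. Nothing enters and nothing leaves; one molecule goes in and one comes out.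

How high is the saddle point of this hydrogen shift? That question has no meaning until a convention is fixed: unless something else is named, an energy here is an electronic energy at ωB97M-V/def2-TZVP on geometries from B3LYP-D3(BJ)/def2-SVP in the gas phase, and a barrier is counted from the reactant at its lowest located minimum. Under that convention the calculation finds a 37.9 kcal/mol barrier in electronic energy above the reactant at its lowest located minimum at ωB97M-V/def2-TZVP//B3LYP-D3(BJ)/def2-SVP in the gas phase.

What happens to the number once the vibrations are counted at all? With their ground-state energy included, the step shows a 34.4 kcal/mol barrier in electronic energy with zero-point energy above the reactant at its lowest located minimum at ωB97M-V/def2-TZVP//B3LYP-D3(BJ)/def2-SVP in the gas phase. And with thermal terms on top? As for the enthalpy, going from electronic energy to enthalpy at B3LYP-D3(BJ)/def2-SVP in the gas phase lowers the barrier, counted from the reactant at its lowest located minimum, by 4.0 kcal/mol.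

What does the free energy say? Here the computed answer is a 35.8 kcal/mol barrier in free energy (harmonic, 1 atm) above the reactant at its lowest located minimum at ωB97M-V/def2-TZVP//B3LYP-D3(BJ)/def2-SVP in the gas phase.

How are the softest vibrations handled in that figure? The treatment after Grimme places the entropy of each vibration between that of a harmonic oscillator and that of a free rotor, closer to the rotor the softer the vibration is, while zero-point energy and enthalpy stay harmonic. With it, the same saddle point has a 35.2 kcal/mol barrier in free energy (low modes after Grimme, 1 atm) above the reactant at its lowest located minimum at ωB97M-V/def2-TZVP//B3LYP-D3(BJ)/def2-SVP in the gas phase.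

Which standard state was meant, and what does the other one give? At the other standard state the optimised structures yield a 35.2 kcal/mol barrier in free energy (low modes after Grimme, 1 M) above the reactant at its lowest located minimum at ωB97M-V/def2-TZVP//B3LYP-D3(BJ)/def2-SVP in the gas phase.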